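On the left of `COc1cc[n:7][c:2]([N:1]=[N+:8]=[N-:4])c1>>COc1cc[n:7]2[c:2](c1)[n:1][n:8][n:4]2` stands a six-membered ring that holds one nitrogen, N7. Next to N7 sits the ring carbon C2, and C2 carries the azide group, a chain of three nitrogens, N1, N8 and N4, joined to the ring through N1. In the drawing N8 bears a formal plus charge and the terminal atom N4 a formal minus charge. A methoxy group stands on the ring carbon opposite N7, with one further ring carbon between its carbon and C2. It is attached to neither N7 nor C2, and it looks the same on both sides of the arrow.

On the right the chain has been tied back to the ring. N4 now has two neighbours, N8 and N7, where it had one, and N7 has three neighbours, where it had two. A five-membered ring of N7, C2, N1, N8 and N4 has appeared, and it shares the atoms N7 and C2 with the six-membered ring. The right side is drawn with no formal charges, and the two sides are isomers.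

The step drawn here, read from left to right, is an azide-tetrazole ring closure.

As drawn, one bond forms, N7-N4, and none breaks. C2-N1, N1-N8 and N8-N4 stand on both sides of the arrow, and they take part in the change as well.

The structures leave several things open. Where along the path does the transition state lie? How high is it? In how many stages do the bonds change? How far has N7-N4 come at the points worth a look?

Start with the transition state. What follows is electronic energy at B3LYP-D3(BJ)/def2-SVP in the gas phase wherever nothing else is named, with each barrier counted from the minimum at the reactant end of the path. By bond order is meant the Wiberg bond order in the IAO basis, by charge the IAO charge. The transition state lies at 47% of the stretch of the path in which the bonds change. The two atoms to look at there are N7 and N4: at 47% of the stretch of the path in which the bonds change the electronic energy at B3LYP-D3(BJ)/def2-SVP in the gas phase is 20.1 kcal/mol above the minimum at the reactant end of the path, with N7-N4 at 1.99 Å (bond order 0.44). Judged by how far the bond changes have come, the transition state is early.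

How high is the climb? The step has a barrier in electronic energy above the minimum at the reactant end of the path at B3LYP-D3(BJ)/def2-SVP in the gas phase that comes to 20.1 kcal/mol. Beside it stands a barrier in electronic energy above the minimum at the reactant end of the path at ωB97M-V/def2-TZVP//B3LYP-D3(BJ)/def2-SVP in the gas phase that comes to 19.6 kcal/mol.

And the number of stages? Along the path the bonds change in one stage.

Where does the new bond pass the middle of its change? N7-N4 reaches half of its change at 60% of the stretch of the path in which the bonds change.

Then the same two atoms come up once more: at 75% of the stretch of the path in which the bonds change the electronic energy at B3LYP-D3(BJ)/def2-SVP in the gas phase is 15.4 kcal/mol above the minimum at the reactant end of the path, with N7-N4 at 1.68 Å (bond order 0.80).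

The point at 75% of that stretch is not the path's end: its energy stands 14.0 kcal/mol above the minimum at the product end of the path. The calculation finds a reaction energy in electronic energy between the minima at the two ends of the path at B3LYP-D3(BJ)/def2-SVP in the gas phase that comes to 1.4 kcal/mol. On the same geometries the more reliable ωB97M-V/def2-TZVP gives this step a reaction energy of -4.3 kcal/mol. In electronic energy the step is therefore downhill, not uphill.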